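Look with me at which groups you find on the reacting carbons in this step: `CC(=O)O[C:7]1=[CH:6][C:1](=O)[C@H:4]1C#N>>CC(=O)O/[C:7]([CH:6]=[C:1]=O)=[CH:4]/C#N`. As drawn, from left to right, this step is an electrocyclic ring opening of a cyclobutenone to a vinylketene.

What does the left side hold? You have a four-membered carbon ring with a ketone and a ring double bond. Now go round it by label. C1 is the ketone carbon, bonded to C6 and to C4. C6 bears one hydrogen and is joined to C7 by the ring double bond. C7 carries the acetate group through its oxygen, and it has a ring bond to C4. C4 bears one hydrogen and the cyano group, and it is the one stereocentre of the reactant, as the drawing marks it.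

Which bonds change? You can read all four off the two sides. C1-C4 breaks, and that is the one bond lost. C1-C6 rises to a double bond. C7-C4 rises to a double bond. C6-C7 drops to a single bond.

What stands on the right, then? It is an open chain with a ketene at its end. C1 now bears its oxygen and C6, with a double bond to each. C6 still bears its hydrogen. C7 bears the acetate oxygen, and C4 bears its hydrogen and the cyano group. As drawn, the acetate oxygen and the cyano group stand on opposite sides of the new double bond at C4.

Gas phase, electronic energies, barriers from the minimum at the reactant end of the path; the geometries come from B3LYP-D3(BJ)/def2-SVP. At B3LYP-D3(BJ)/def2-SVP this step's barrier is 18.9 kcal/mol, at ωB97M-V/def2-TZVP 22.1 kcal/mol: a move by +3.2 kcal/mol. Of its class 95 steps are computed alike: for them that move has a median of +4.1 kcal/mol, and eight of ten lie between +2.9 kcal/mol and +5.1 kcal/mol: this step lies inside that span. A next step of this class computed alike: its barrier at B3LYP-D3(BJ)/def2-SVP plus the class's median, give or take 1.2 kcal/mol, is what to expect at ωB97M-V/def2-TZVP: it held in eight of ten or more of these steps. On this step itself 18.9 kcal/mol with the median added gives 23.0 kcal/mol, 0.9 kcal/mol from the 22.1 kcal/mol at ωB97M-V/def2-TZVP: within that allowance; taken as it is, the barrier at B3LYP-D3(BJ)/def2-SVP misses that at ωB97M-V/def2-TZVP by 3.2 kcal/mol; this step is itself among the 95 steps counted.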